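The forecaster thought at once of a ring opening in which a single bond gives way. Let us put the structures on the board and follow that thought. The reactant is `N[C@@H:3]1[C:6](=O)[C:9](O)=[C:1]1O`, a ring of four carbons. C3 bears the amino group and a hydrogen, C6 is the carbonyl carbon, and C9 and C1 each bear a hydroxy group and share the ring's double bond. The product is the open chain `N/[CH:3]=[C:1](\O)[C:9](O)=[C:6]=O`. In the drawings C3-C6 breaks, C3-C1 rises to a double bond, C9-C1 drops to a single bond, and C9-C6 rises to a double bond, so that C6 ends with two double bonds, one to oxygen and one to C9.

Now the reasoning from the structures alone. The forecaster reasoned that the stretching of the breaking bond would be the only bond event, while the ring unwinds around it. It reasoned that C3 would take on partly cationic character as its bond stretches, and that the lone pair of the neighbouring nitrogen would stabilise it. The amino group was expected to turn outward during the opening, and the forecaster thought that this turning and the electronic help would work in the same direction. The forecaster pictured the product as a conjugated chain, so the opening should cost little energy overall in its view. The forecaster concluded that the barrier should come out below that of a ring without these groups. For the geometry, the forecaster assumed a stretch of the usual size for openings of this sort. The forecaster judged that the bond would still be partly intact and that the new pi system would be only partly built, so it guessed a central transition state.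

We turn to the calculation, and we start with geometry. The optimised reactant has C3-C6 at 1.58 Å at the reactant end of the path. At the saddle point, where the reacting atoms form a ring of four atoms, we find C3-C6 at 2.23 Å at the transition state, and the motion across it carries a single imaginary frequency of 348i cm-1. On this length, the blind forecast of 2.10 Å for C3-C6 at the transition state was 0.13 Å too short, which counts as a hit.

Next we ask how the electrons are spread at that point. A word on definitions: the charges are IAO charges and the bond orders are of Wiberg's kind, in the IAO basis, at B3LYP-D3(BJ)/def2-SVP. The breaking bond appears as C3-C6 with a bond order of 0.34 at the transition state. Around the rest of the ring the calculation finds C3-C1 with a bond order of 1.30, C9-C1 with a bond order of 1.24 and C9-C6 with a bond order of 1.35. As for the course of the path, the path has a single stage.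

Then the energy. For the convention, what follows is electronic energy at ωB97M-V/def2-TZVP on geometries from B3LYP-D3(BJ)/def2-SVP in the gas phase wherever nothing else is named, with each barrier counted from the minimum at the reactant end of the path. Between the two ends we have a 14.2 kcal/mol reaction energy in electronic energy between the minima at the two ends of the path at ωB97M-V/def2-TZVP//B3LYP-D3(BJ)/def2-SVP in the gas phase. At this level, the opening costs more energy overall than the forecaster expected. The climb to the saddle point is a barrier in electronic energy above the minimum at the reactant end of the path at ωB97M-V/def2-TZVP//B3LYP-D3(BJ)/def2-SVP in the gas phase that comes to 28.3 kcal/mol. The blind forecast of 24.0 kcal/mol for the barrier in electronic energy above the minimum at the reactant end of the path at ωB97M-V/def2-TZVP//B3LYP-D3(BJ)/def2-SVP in the gas phase was 4.3 kcal/mol too low.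

What remains is where the saddle point lies along the way. In terms of bond order, C3-C6 has made 65% of its change in bond order at the transition state. The blind forecast that the transition state would be central does not hold: the saddle point is late.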